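Two bonds have to be made and one broken in `[CH2:9]=[CH2:3].C/[N:6]=[N+:8](\[O-])[N:2](C)N>>C[N:6]([CH2:3][CH2:9][N:2](C)N)[N:8]=O`: C9-N2 forms, C3-N6 forms and N2-N8 breaks, while C3-C9 and N6-N8 each drop to a single bond and the bond from N8 to the oxygen rises to a double bond. In the drawn reactant, N6 bears a methyl group, N8 bears the oxygen and a formal positive charge, the oxygen carries a formal negative one, and N2 bears a methyl group and an amino group. In the drawn product no formal charge remains: the oxygen stays on N8, N6 keeps its methyl group and N8, and the two carbons of ethene link N6 to N2. N2 keeps its methyl and amino groups.

The saddle point of this step and the minima on both sides were optimised at B3LYP-D3(BJ)/def2-SVP in the gas phase; every other level named below is a single point on those geometries. Two questions stay open from the drawing alone. How high does that saddle point stand above the separated molecules, and how far does the number differ from level to level? What share of it belongs to the dispersion term?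

What follows is electronic energy at B3LYP-D3(BJ)/def2-SVP in the gas phase wherever nothing else is named, with each barrier counted from the separated molecules. The shifts come before the barriers they belong to, starting with the dispersion term. At B3LYP-D3(BJ)/def2-SVP, in electronic energy, the D3(BJ) dispersion term lowers the barrier, counted from the separated molecules, by 7.2 kcal/mol. Two further levels replace functional and basis set alike. For the first of these, in electronic energy in the gas phase, the change from B3LYP-D3(BJ)/def2-SVP to M06-2X/def2-TZVP//B3LYP-D3(BJ)/def2-SVP raises the barrier, counted from the separated molecules, by 4.3 kcal/mol. For the second, in electronic energy in the gas phase, the change from B3LYP-D3(BJ)/def2-SVP to ωB97M-V/def2-TZVP//B3LYP-D3(BJ)/def2-SVP raises the barrier, counted from the separated molecules, by 4.9 kcal/mol.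

With the shifts in hand, the barriers themselves can be set out level by level. For this one saddle point, keeping the structures of the saddle point and of the minima on both sides as B3LYP-D3(BJ)/def2-SVP gave them, the barrier in electronic energy above the separated molecules in the gas phase is 32.4 kcal/mol at B3LYP-D3(BJ)/def2-SVP, 39.6 kcal/mol at B3LYP/def2-SVP, 36.7 kcal/mol at M06-2X/def2-TZVP and 37.4 kcal/mol at ωB97M-V/def2-TZVP.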